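`CC(C)[N:2]=[N+:1]=[N-:6].C[C:4]([N+](=O)[O-])=[CH2:8]>>CC(C)[N:2]1[N:1]=[N:6][C@@:4](C)([N+](=O)[O-])[CH2:8]1`

`C[N:2]=[N+:1]=[N-:6].C[C:4]([N+](=O)[O-])=[CH2:8]>>C[N:2]1[N:1]=[N:6][C@:4](C)([N+](=O)[O-])[CH2:8]1`

The two reactions drawn here belong to one class: read from left to right, each is a 1,3-dipolar cycloaddition of an azide to an alkene.

What stays the same in the isopropyl member and the methyl member is the alkene and the way it joins the azide. The alkene carries a nitro group and a methyl group on C4, and its other carbon, C8, is a methylene end. The azide is a chain of three nitrogens: N2 bears the alkyl group, N1 is the central atom with the formal positive charge, and N6 is the terminal atom with the formal negative charge. In both reactions two bonds form in the same step, N2-C8 and N6-C4, and the drawing shows no bond breaking outright. N2-N1 drops to a single bond, and C8-C4 drops to a single bond. The one group that differs is the substituent on N2: isopropyl in the isopropyl member, methyl in the methyl member. It sits directly on N2, an atom of the azide at which a new bond forms. Each product is a ring of five atoms, N2, N1, N6, C4 and C8, with a double bond between N1 and N6. In that ring C4 holds the nitro group and the methyl group, and N2 keeps its substituent.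

No structure is optimised anew for either level: the geometries are those of B3LYP-D3(BJ)/def2-SVP; the two barriers have one kind of zero: the separated molecules; no lower barrier is named where the two lie within 1.0 kcal/mol; the kind of energy and the medium stay the same throughout: electronic energy, in the gas phase.

The barriers at B3LYP-D3(BJ)/def2-SVP are 8.8 kcal/mol for the isopropyl member and 10.1 kcal/mol for the methyl member, a gap of 1.3 kcal/mol with the isopropyl member as the lower.

At ωB97M-V/def2-TZVP the calculation gives 14.7 kcal/mol for the isopropyl member and 15.2 kcal/mol for the methyl member: 0.5 kcal/mol apart, and so too close to call.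

The change from B3LYP-D3(BJ)/def2-SVP to ωB97M-V/def2-TZVP moves the isopropyl member's barrier by +5.9 kcal/mol and the methyl member's by +5.1 kcal/mol: the gap (the methyl member's barrier less the isopropyl member's) goes from +1.3 kcal/mol to +0.5 kcal/mol and so moves by 0.8 kcal/mol.

Over 490 counted pairs, made of 505 reactions of this class, the sizes of the moves have these medians: 6.2 kcal/mol for a barrier, 0.4 kcal/mol for a gap; for eight of ten gaps the move is 0.8 kcal/mol or less; of the 278 pairs whose gap is called at B3LYP-D3(BJ)/def2-SVP, the order is kept at ωB97M-V/def2-TZVP by 240, turned round by none and too close to call for 38; the count holds this pair too.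

With a further pair of the class in view, take the gap at B3LYP-D3(BJ)/def2-SVP as the estimate of the gap at ωB97M-V/def2-TZVP, usually to within 0.8 kcal/mol; the barriers themselves move at least twice as far: 6.2 kcal/mol in the median against 0.4 kcal/mol; the 0.8 kcal/mol comes from the spread of the gaps' moves and holds nothing of the error of either level.

Here the gap moves by 0.8 kcal/mol and so lies within the 0.8 kcal/mol that eight of ten keep; the order of the two is called at B3LYP-D3(BJ)/def2-SVP and too close to call at ωB97M-V/def2-TZVP.

How often such an estimate holds was counted on some computed cases of the class; for further cases it may hold less often.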